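The two reactions as drawn are `Fc1ccccc1[C:1]#[N+:6][S-:7].CC(=O)O[CH:4]=[CH2:3]>>CC(=O)O[C@H:4]1[C:1](c2ccccc2F)=[N:6][S:7][CH2:3]1` and `COC(=O)C[C:1]#[N+:6][S-:7].CC(=O)O[CH:4]=[CH2:3]>>COC(=O)C[C:1]1=[N:6][S:7][CH2:3][C@H:4]1OC(C)=O`. The pair shown is made of two reactions of a single class: each time, from left to right as drawn, a 1,3-dipolar cycloaddition of a nitrile sulfide to an alkene.

The single change between the two structures is the group on C1: a 2-fluorophenyl ring in the 2-fluorophenyl member, a (methoxycarbonyl)methyl group in the (methoxycarbonyl)methyl member. On the left-hand side of each reaction stand two molecules. One is the nitrile sulfide, a chain of C1, N6 and S7 with a triple bond C1-N6, a formal positive charge on N6 and a formal negative charge on S7. The other, the same in both members, is the alkene, whose double bond joins C4 and C3; C4 bears the oxygen of an acetate group, and C3 is a methylene end. On the right-hand side of each reaction stands one molecule, built around a five-membered ring of C1, N6, S7, C3 and C4. Two bonds form: C1-C4 and S7-C3. C4-C3 drops to a single bond. C1-N6 is a double bond on the right-hand side, and the formal charges on N6 and S7 are gone. No bond between labelled atoms is gone. The changed group sits directly on C1, an atom whose bonds change, on both sides; on the right-hand side, C1 is a ring atom next to C4. In the 2-fluorophenyl member, a carbon of the phenyl ring is bonded to C1, and the fluorine stands on the neighbouring ring carbon. In the (methoxycarbonyl)methyl member, a methylene carbon is bonded to C1, and the ester group stands on that methylene carbon.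

The same structures, those optimised at B3LYP-D3(BJ)/def2-SVP, are used at both levels; a difference of 1.0 kcal/mol or less is too close to call; above that, the lower reaction energy is the more negative or less positive one; right-hand side less left-hand side, taken between the separate, relaxed molecules of the two sides: that is either member's reaction energy; only the level changes; the reaction energies stay electronic and in the gas phase. At B3LYP-D3(BJ)/def2-SVP the 2-fluorophenyl member shows a reaction energy of -43.8 kcal/mol, the (methoxycarbonyl)methyl member one of -48.4 kcal/mol; the (methoxycarbonyl)methyl member's reaction energy is the lower of the two, by 4.6 kcal/mol. The 2-fluorophenyl member has a reaction energy of -40.1 kcal/mol at B3LYP-D3(BJ)/def2-TZVP, the (methoxycarbonyl)methyl member one of -44.0 kcal/mol, so that the (methoxycarbonyl)methyl member lies 3.9 kcal/mol lower. Subtracting the 2-fluorophenyl member's reaction energy from the (methoxycarbonyl)methyl member's gives the energy of a formal exchange: the (methoxycarbonyl)methyl member's reaction forwards, the 2-fluorophenyl member's backwards. From B3LYP-D3(BJ)/def2-SVP to B3LYP-D3(BJ)/def2-TZVP, +3.7 kcal/mol is the shift of the 2-fluorophenyl member's reaction energy and +4.4 kcal/mol that of the (methoxycarbonyl)methyl member's; the difference between the two changes by 0.7 kcal/mol, from -4.6 kcal/mol to -3.9 kcal/mol. For this class the count runs over 1,143 pairs, which draw on 638 reactions: a reaction energy shifts by 3.6 kcal/mol in the median, a difference by 0.5 kcal/mol (sizes only); eight in ten differences change by 1.1 kcal/mol at most; 887 pairs can be ranked at B3LYP-D3(BJ)/def2-SVP, and at B3LYP-D3(BJ)/def2-TZVP the ranking is unchanged in 827, reversed in none and lost, as too close, in 60; this pair was itself counted for the class. On a further pair from this class, no correction is applied: the difference at B3LYP-D3(BJ)/def2-SVP is taken over at B3LYP-D3(BJ)/def2-TZVP, and eight times out of ten that misses by 1.1 kcal/mol or less; of the 887 ranked pairs the ranking survives in 827; a difference changes by 0.5 kcal/mol in the median, a reaction energy on its own shifts by 3.6 kcal/mol: at least twice as much; whether either level is right in itself, these counts do not say. This pair's own difference changes by 0.7 kcal/mol between the two settings, within the rule's 1.1 kcal/mol; and the (methoxycarbonyl)methyl member keeps the lower reaction energy from B3LYP-D3(BJ)/def2-SVP to B3LYP-D3(BJ)/def2-TZVP.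

How often such an estimate holds was counted on some computed cases of the class; for further cases it may hold less often.

B3LYP-D3(BJ)/def2-TZVP puts the reaction energies too high: on the same geometries ωB97M-V/def2-TZVP gives -52.0 kcal/mol for the 2-fluorophenyl member and -55.0 kcal/mol for the (methoxycarbonyl)methyl member.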